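How high is the barrier of the step `CC(=O)/[CH:1]=[N+:9](\C)[CH2-:8].C[Se][CH:6]=[CH2:2]>>C[Se][C@@H:6]1[CH2:8][N:9](C)[C@H:1](C(C)=O)[CH2:2]1`, and which numbers can its one saddle point carry?

C1-C2 forms and C8-C6 forms, and C2-C6 and C1-N9 each drop to a single bond. As drawn, no bond breaks. In `[CH2-:8]/[N+:9](C)=[CH:1]/C(C)=O`, C1 carries the acetyl group, N9 carries a methyl group and the formal positive charge, and C8 is a methylene end with the formal negative charge. In `[CH2:2]=[CH:6][Se]C`, C6 carries the selenium with its methyl group, and C2 is the methylene end. The two molecules become the five-membered ring of `C[Se][C@H]1C[C@@H](C(C)=O)N(C)C1`. The step drawn here, read from left to right, is a 1,3-dipolar cycloaddition of an azomethine ylide to an alkene. The transition state of this step is endo, with the acetyl carbonyl group s-cis to the reacting C1-N9 double bond.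

Two questions are open. How high does this saddle point stand above the two separated molecules? How far, and in which direction, does that figure move from one kind of energy to the next?

Energies are given in electronic energy at ωB97M-V/def2-TZVP//B3LYP-D3(BJ)/def2-SVP in the gas phase, unless something else is named, and a barrier is counted from the separated molecules. In the calculation the step has a 2.9 kcal/mol barrier in electronic energy above the separated molecules at ωB97M-V/def2-TZVP//B3LYP-D3(BJ)/def2-SVP in the gas phase.

What does the zero-point term do to this figure? With that term the step carries a 4.1 kcal/mol barrier in electronic energy with zero-point energy above the separated molecules at ωB97M-V/def2-TZVP//B3LYP-D3(BJ)/def2-SVP in the gas phase. As a shift, going from electronic energy to electronic energy with zero-point energy at B3LYP-D3(BJ)/def2-SVP in the gas phase raises the barrier, counted from the separated molecules, by 1.2 kcal/mol.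

Does enthalpy move the figure again? The computed step has a 3.8 kcal/mol barrier in enthalpy above the separated molecules at ωB97M-V/def2-TZVP//B3LYP-D3(BJ)/def2-SVP in the gas phase. Seen as a shift, going from electronic energy to enthalpy at B3LYP-D3(BJ)/def2-SVP in the gas phase moves the barrier, counted from the separated molecules, by 0.9 kcal/mol, which counts as about the same.

The free energy of activation is the free energy of the saddle point minus the free energy of the separated reactants, at a stated temperature and standard state. What happens to the figure on this move? With the harmonic treatment the step has a 16.4 kcal/mol barrier in free energy (harmonic, 1 atm) above the separated molecules at ωB97M-V/def2-TZVP//B3LYP-D3(BJ)/def2-SVP in the gas phase. As a shift, going from electronic energy to free energy (harmonic, 1 atm) at B3LYP-D3(BJ)/def2-SVP in the gas phase raises the barrier, counted from the separated molecules, by 13.5 kcal/mol.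

What do the low modes change? Treated after Grimme, they give the step a 17.4 kcal/mol barrier in free energy (low modes after Grimme, 1 atm) above the separated molecules at ωB97M-V/def2-TZVP//B3LYP-D3(BJ)/def2-SVP in the gas phase. The corresponding shift is this: going from electronic energy to free energy (low modes after Grimme, 1 atm) at B3LYP-D3(BJ)/def2-SVP in the gas phase raises the barrier, counted from the separated molecules, by 14.5 kcal/mol.

And what does the standard state change? With the harmonic treatment, the new standard state gives a 14.5 kcal/mol barrier in free energy (harmonic, 1 M) above the separated molecules at ωB97M-V/def2-TZVP//B3LYP-D3(BJ)/def2-SVP in the gas phase. With the low modes after Grimme, the same standard state gives a 15.5 kcal/mol barrier in free energy (low modes after Grimme, 1 M) above the separated molecules at ωB97M-V/def2-TZVP//B3LYP-D3(BJ)/def2-SVP in the gas phase.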